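Bonds to sort out in `Cl[C:6]1=[CH:11][C@@H:1]2[CH:2]=[CH:5][C@H:3]1[CH2:7][CH2:9]2>>Cl[c:6]1[cH:11][cH:1][cH:2][cH:5][cH:3]1.[CH2:7]=[CH2:9]`: C1-C9 and C3-C7 break, and no bond forms between atoms that start out unbonded. The six-membered ring of the reactant runs C1, C11, C6, C3, C5, C2, with C6 carrying the chlorine, and C7-C9 is the two-carbon bridge between C1 and C3. C11-C6 and C5-C2 are the two drawn double bonds of that ring. The ring stays and ends up as `Clc1ccccc1`, while C7 and C9 leave as `[CH2:7]=[CH2:9]`, with C7-C9 rising to a double bond. As drawn, from left to right, this step is a retro-Diels-Alder loss of an alkene from a bicyclooctadiene to an arene.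

The saddle point and the minima on both sides were optimised at B3LYP-D3(BJ)/def2-SVP, and each other level in these notes is a single point on those same geometries. Open for me: how high is the barrier at each level, and how far apart are the numbers? What does the reaction energy come to at each? What follows is electronic energy at B3LYP-D3(BJ)/def2-SVP in the gas phase wherever nothing else is named, with each barrier counted from the reactant at its lowest located minimum.

Shifts go down before barriers. Start with the basis set, functional kept: set against B3LYP-D3(BJ)/def2-SVP, B3LYP-D3(BJ)/def2-TZVP//B3LYP-D3(BJ)/def2-SVP lowers the barrier, counted from the reactant at its lowest located minimum, by 2.6 kcal/mol, both in electronic energy in the gas phase. Now a level with a different functional and a different basis set: set against B3LYP-D3(BJ)/def2-SVP, M06-2X/6-31G(d)//B3LYP-D3(BJ)/def2-SVP raises the barrier, counted from the reactant at its lowest located minimum, by 5.7 kcal/mol, both in electronic energy in the gas phase. Then a pair of levels sharing a functional, using the two basis sets from the start, beginning with the basis set of the geometry's own level: set against B3LYP-D3(BJ)/def2-SVP, PBE0-D3(BJ)/def2-SVP//B3LYP-D3(BJ)/def2-SVP raises the barrier, counted from the reactant at its lowest located minimum, by 6.1 kcal/mol, both in electronic energy in the gas phase. The other member of the pair: set against B3LYP-D3(BJ)/def2-SVP, PBE0-D3(BJ)/def2-TZVP//B3LYP-D3(BJ)/def2-SVP raises the barrier, counted from the reactant at its lowest located minimum, by 4.0 kcal/mol, both in electronic energy in the gas phase. And the last level in my order: set against B3LYP-D3(BJ)/def2-SVP, ωB97X-D/6-311+G(d,p)//B3LYP-D3(BJ)/def2-SVP raises the barrier, counted from the reactant at its lowest located minimum, by 6.8 kcal/mol, both in electronic energy in the gas phase.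

Now the absolute numbers, with the geometry's own level at the head and the same order behind it: the barrier in electronic energy above the reactant at its lowest located minimum in the gas phase, always with the saddle point and the minima on both sides as optimised at B3LYP-D3(BJ)/def2-SVP, comes to 29.3 kcal/mol at B3LYP-D3(BJ)/def2-SVP, 26.7 kcal/mol at B3LYP-D3(BJ)/def2-TZVP, 35.0 kcal/mol at M06-2X/6-31G(d), 35.4 kcal/mol at PBE0-D3(BJ)/def2-SVP, 33.3 kcal/mol at PBE0-D3(BJ)/def2-TZVP and 36.0 kcal/mol at ωB97X-D/6-311+G(d,p).

Reaction energies get their own paragraph, in the same order of levels, with `ClC1=C[C@@H]2C=C[C@H]1CC2` on one side and `Clc1ccccc1` plus `C=C` on the other. The geometry's own level comes out with a reaction energy of -2.6 kcal/mol in electronic energy between the separate, relaxed molecules of the two sides at B3LYP-D3(BJ)/def2-SVP in the gas phase, and the level with the same functional and the other basis set with a reaction energy of -8.6 kcal/mol in electronic energy between the separate, relaxed molecules of the two sides at B3LYP-D3(BJ)/def2-TZVP//B3LYP-D3(BJ)/def2-SVP in the gas phase. The next level in the order has a reaction energy of 3.7 kcal/mol in electronic energy between the separate, relaxed molecules of the two sides at M06-2X/6-31G(d)//B3LYP-D3(BJ)/def2-SVP in the gas phase. The pair sharing a functional has a reaction energy of 7.6 kcal/mol in electronic energy between the separate, relaxed molecules of the two sides at PBE0-D3(BJ)/def2-SVP//B3LYP-D3(BJ)/def2-SVP in the gas phase and a reaction energy of 3.2 kcal/mol in electronic energy between the separate, relaxed molecules of the two sides at PBE0-D3(BJ)/def2-TZVP//B3LYP-D3(BJ)/def2-SVP in the gas phase. The final level closes with a reaction energy of 0.6 kcal/mol in electronic energy between the separate, relaxed molecules of the two sides at ωB97X-D/6-311+G(d,p)//B3LYP-D3(BJ)/def2-SVP in the gas phase.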